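`C=[CH:7][N:4](C)O.N[CH:9]=[CH2:6]`

Which atoms and groups are involved when C7-C9 and N4-C6 form and N4-C7 breaks in `C=[CH:7][N:4](C)O.N[CH:9]=[CH2:6]>>C=[CH:7][C@H:9](N)[CH2:6][N:4](C)O`? The bonds that change in this step: a carbon-carbon bond forms, a carbon-nitrogen bond forms, a carbon-nitrogen bond breaks and a carbon-carbon double bond becomes a single bond; the members of its class, steps that start from two molecules, drawn from a public data set and recomputed here, share this pattern. In the steps of one class the same bonds change and the same ones share an atom; the members have at most 10 non-hydrogen atoms.

The first molecule, `C=[CH:7][N:4](C)O`, has its nitrogen N4 bonded to three groups: a methyl group, a hydroxyl group and a vinyl group attached through C7. C7 bears one hydrogen and is double-bonded to a terminal methylene carbon that carries no label. The second molecule, `[CH2:6]=[CH:9]N`, is an ethene with an amino group on C9, which also bears one hydrogen; the other end of its double bond is the methylene carbon C6. C9-C6 drops to a single bond in the same step. At the saddle point the reacting atoms N4, C7, C9 and C6 form a ring of four atoms. The new bonds in the product `C=[CH:7][C@H:9](N)[CH2:6][N:4](C)O` are C7-C9 and N4-C6: C9 is now a stereocentre bearing the amino group, one hydrogen, the vinyl group through C7, and C6, and C6 is a methylene group between C9 and N4. N4 now bears C6 in place of C7.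

In this class two molecules meet at the saddle point; level, geometries and harmonic frequencies: B3LYP-D3(BJ)/def2-SVP, gas phase; both barriers count from the separated molecules. The energy that vibrations keep at absolute zero, the zero-point energy, differs between starting point and saddle point: that difference is added to the electronic barrier. A correction of +1.1 kcal/mol leads from this step's barrier of 56.1 kcal/mol in electronic energy to 57.2 kcal/mol with zero-point energy. In the 210 steps counted for this class the median correction is +1.1 kcal/mol, four in five from +0.3 kcal/mol to +1.9 kcal/mol; this step's correction lies inside that range. Adding 1.1 kcal/mol to the electronic barrier of each of these steps gave the one with zero-point energy to within 0.8 kcal/mol in at least four cases in five: the margin to keep. 56.1 kcal/mol plus 1.1 kcal/mol makes 57.2 kcal/mol; computed: 57.2 kcal/mol; the gap, 0.0 kcal/mol, lies inside the margin.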